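Look at what all four paths have in common before anything else. They start from the same two molecules, the diene `FC(F)(F)/[CH:4]=[CH:2]/[CH:6]=[CH2:8]` and the alkene `COC(=O)[CH:3]=[CH2:1]`. In the diene, C4 bears the trifluoromethyl group and C8 is a methylene end. In the alkene, C3 bears the ester group and C1 is the methylene end. What happens to them? Every path joins the diene ends, C8 and C4, to the alkene carbons, C1 and C3, and at the transition state the reacting atoms form a ring of six atoms. C6-C2 rises to a double bond. C8-C6 drops to a single bond, C2-C4 drops to a single bond, and the double bond of the alkene goes the same way.

Where, then, is the fork? It lies in which ends pair up. On the two meta paths, C8-C3 and C4-C1 form, as in the exo case `FC(F)(F)/[CH:4]=[CH:2]/[CH:6]=[CH2:8].COC(=O)[CH:3]=[CH2:1]>>COC(=O)[C@@H:3]1[CH2:8][CH:6]=[CH:2][C@@H:4](C(F)(F)F)[CH2:1]1`. On the two ortho paths, C8-C1 and C4-C3 form, as in the exo case `FC(F)(F)/[CH:4]=[CH:2]/[CH:6]=[CH2:8].COC(=O)[CH:3]=[CH2:1]>>COC(=O)[C@H:3]1[C@H:4](C(F)(F)F)[CH:2]=[CH:6][CH2:8][CH2:1]1`. Each pairing goes by two names, exo and endo, and that gives you four paths: exo meta, exo ortho, endo meta and endo ortho.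

A word on terms: by bond order is meant the Wiberg bond order in the IAO basis, at B3LYP-D3(BJ)/def2-SVP. Now you have three questions. How long are the forming bonds at each transition state, and how far have they come? How high is each barrier? Do the barriers separate the paths?

Begin with the meta pairing, where you find 2.39 Å for C8-C3 and 2.16 Å for C4-C1 at the transition state of the exo meta path, and the two forming bonds have made 34% of their change in bond order on average. Turn to the ortho pairing, and the optimised structure has 2.10 Å for C8-C1 and 2.46 Å for C4-C3 at the transition state of the exo ortho path, and the two forming bonds have made 35% of their change in bond order on average. Back in the meta pairing, now by its other name, you see 2.38 Å for C8-C3 and 2.16 Å for C4-C1 at the transition state of the endo meta path, and the two forming bonds have made 34% of their change in bond order on average. Then the ortho pairing by its other name gives you 2.10 Å for C8-C1 and 2.44 Å for C4-C3 at the transition state of the endo ortho path, and the two forming bonds have made 35% of their change in bond order on average.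

Now for the heights. The level is ωB97M-V/def2-TZVP//B3LYP-D3(BJ)/def2-SVP in the gas phase and the energies are given in electronic energy, unless something else is named; a barrier is counted from the separated molecules. The exo meta path has a barrier on the exo meta path of 17.2 kcal/mol in electronic energy above the separated molecules at ωB97M-V/def2-TZVP//B3LYP-D3(BJ)/def2-SVP in the gas phase. The exo ortho path comes to a barrier on the exo ortho path of 17.6 kcal/mol in electronic energy above the separated molecules at ωB97M-V/def2-TZVP//B3LYP-D3(BJ)/def2-SVP in the gas phase. The endo meta path shows a barrier on the endo meta path of 16.7 kcal/mol in electronic energy above the separated molecules at ωB97M-V/def2-TZVP//B3LYP-D3(BJ)/def2-SVP in the gas phase. The endo ortho path has a barrier on the endo ortho path of 16.3 kcal/mol in electronic energy above the separated molecules at ωB97M-V/def2-TZVP//B3LYP-D3(BJ)/def2-SVP in the gas phase. Across the four, the calculation finds a range of 1.3 kcal/mol between the lowest and the highest value of the barrier in electronic energy above the separated molecules at ωB97M-V/def2-TZVP//B3LYP-D3(BJ)/def2-SVP in the gas phase in the series.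

What do the names exo and endo do within each pairing? In the meta pairing, the barrier in electronic energy above the separated molecules at ωB97M-V/def2-TZVP//B3LYP-D3(BJ)/def2-SVP in the gas phase on the exo meta path, 17.2 kcal/mol, and that on the endo meta path, 16.7 kcal/mol, are about the same. In the ortho pairing, going from the exo ortho path to the endo ortho path lowers the barrier in electronic energy above the separated molecules at ωB97M-V/def2-TZVP//B3LYP-D3(BJ)/def2-SVP in the gas phase by 1.3 kcal/mol, from 17.6 kcal/mol to 16.3 kcal/mol.

And what of the two endo paths, set side by side? The barrier in electronic energy above the separated molecules at ωB97M-V/def2-TZVP//B3LYP-D3(BJ)/def2-SVP in the gas phase of the endo ortho path and that of the endo meta path lie 0.4 kcal/mol apart, which counts as about the same. The endo ortho path and the endo meta path lie too close to name a winner.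

Where do the transition states lie along the way from the molecules to the ring? The transition state is early in all four paths. How evenly do the two new bonds share the work? Set the four paths next to each other, and you have them in rising order of the synchronicity at the transition state: the endo ortho path, 0.76, and the exo ortho path, 0.77, about the same; the endo meta path, 0.83, and the exo meta path, 0.84, about the same.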